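`C[C:8]1=[CH:2]CC[CH:4]=[CH:6]1.O=[N+]([O-])[C:3]#[C:7]C(F)(F)F`

What does replacing the methyl group on C8 of a cyclohexadiene by a chloro group do to its ring-forming step with an alkyne that carries a nitro group and a trifluoromethyl group?

The methyl member is drawn as `C[C:8]1=[CH:2]CC[CH:4]=[CH:6]1.O=[N+]([O-])[C:3]#[C:7]C(F)(F)F>>C[C:8]1=[CH:6][C@@H:4]2CC[C@H:2]1[C:3]([N+](=O)[O-])=[C:7]2C(F)(F)F`, and the chloro member as `Cl[C:8]1=[CH:2]CC[CH:4]=[CH:6]1.O=[N+]([O-])[C:3]#[C:7]C(F)(F)F>>O=[N+]([O-])[C:3]1=[C:7](C(F)(F)F)[C@H:4]2CC[C@@H:2]1[C:8](Cl)=[CH:6]2`. The two reactions differ in the group on C8 and in nothing else. In both, the diene runs C2, C8, C6, C4, and its two ends are linked through two methylene carbons. The alkyne carries the nitro group on C3 and the trifluoromethyl group on C7. C2-C3 and C4-C7 form in the same step, and the reacting atoms form a ring of six atoms at the transition state. C2-C8 and C6-C4 each drop to a single bond, C3-C7 drops from a triple to a double bond, and C8-C6 gains double-bond character.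

Where does the change sit? C8 forms neither of the new bonds. It is bonded directly to C2, which gains one, and C6 stands between it and C4, which gains the other. Three questions are open. Does the swap touch the barrier? Does it touch the forming bond beside the group, the one at the other end of the diene, or both? Does it touch the energy at which the step ends?

What follows is electronic energy at ωB97M-V/def2-TZVP on geometries from B3LYP-D3(BJ)/def2-SVP in the gas phase, with each barrier counted from the separated molecules, wherever nothing else is named. For this swap, going from the methyl member to the chloro member raises the barrier in electronic energy above the separated molecules at ωB97M-V/def2-TZVP//B3LYP-D3(BJ)/def2-SVP in the gas phase by 1.9 kcal/mol, from 5.8 kcal/mol to 7.7 kcal/mol.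

Now the transition states, with C2-C3, the forming bond beside the group. The optimised structure of the methyl member has a C2-C3 distance of 2.42 Å at the transition state of the methyl member, and that of the chloro member has a C2-C3 distance of 2.39 Å at the transition state of the chloro member.

The next bond to inspect is C4-C7, at the other end of the diene. In the calculation, C4-C7 at the transition state of the chloro member, 2.38 Å, is longer than that bond at the transition state of the methyl member, 2.32 Å.

Within each member, the two forming bonds can also be set against each other. C2-C3 at the transition state of the methyl member, 2.42 Å, is longer than C4-C7, 2.32 Å. C2-C3 at the transition state of the chloro member, 2.39 Å, and C4-C7, 2.38 Å, are about the same.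

How far has each bond come in its change? The bond orders are of Wiberg's kind, in the IAO basis, at B3LYP-D3(BJ)/def2-SVP. For the chloro member, C4-C7 and C2-C3 are about equally far along at the transition state of the chloro member. Across the pair, the two members are about the same in the share of its change in bond order that C2-C3 has made and the share of its change in bond order that C4-C7 has made, all at the transition state. As for the position of the saddle point on the path, the transition state is early in both members.

Where does the step end? In both products, C2 and C4 are bridgeheads joined by three bridges: the two methylene carbons, the pair C8 and C6, and the pair C3 and C7. The calculation finds that the reaction energy in electronic energy between the separate, relaxed molecules of the two sides at ωB97M-V/def2-TZVP//B3LYP-D3(BJ)/def2-SVP in the gas phase for the methyl member, -77.1 kcal/mol, is lower than that for the chloro member, -74.6 kcal/mol.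

One more comparison of the two barriers remains. The barrier in electronic energy above the separated molecules at B3LYP-D3(BJ)/def2-SVP in the gas phase for the methyl member, -1.2 kcal/mol, is lower than that for the chloro member, 0.9 kcal/mol.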